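What exactly changes, atom by atom, when this substituted furan meets nitrosomethane?

Start from the drawing: `C=C/C=C/[c:1]1o[cH:5][cH:9][cH:4]1.C[N:3]=[O:6]>>C=C/C=C/[C@@:1]12O[C@@H:5]([CH:9]=[CH:4]1)[O:6][N:3]2C`. On the left stands a furan, a five-membered ring of one oxygen and four carbons, and its reacting carbons, C1 and C5, are the two that flank that oxygen. C1 carries a butadienyl chain, and C5 carries a hydrogen. C4 is the ring neighbour of C1, and C9 is the ring neighbour of C5. Beside the furan stands nitrosomethane, where N3 carries a methyl group and a double bond to O6, a terminal oxygen. The step drawn here, read from left to right, is a hetero-Diels-Alder reaction of a diene with a heterodienophile.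

Two bonds are new on the product side: C1-N3 and C5-O6. No bond breaks outright. In the furan ring, C1-C4 and C9-C5 drop to single bonds, while C4-C9 rises to a double bond. N3-O6 drops to a single bond as well. The product is bicyclic: C1, C4, C9, C5, O6 and N3 make up a six-membered ring, and the furan oxygen bridges C1 and C5 across it. In the product, C1 bears the butadienyl chain, that oxygen, C4 and N3. C5 bears its hydrogen, that oxygen, C9 and O6. N3 bears the methyl group, C1 and O6.

A reaction energy is the difference between the separate, relaxed molecules of the two sides; both levels are run on one set of geometries, from B3LYP-D3(BJ)/def2-SVP; the comparison is of electronic energies in the gas phase. For this step the calculation gives a reaction energy of 3.4 kcal/mol at B3LYP-D3(BJ)/def2-SVP and of 7.7 kcal/mol at B3LYP-D3(BJ)/def2-TZVP, a shift of +4.3 kcal/mol. For this class (648 counted steps), the median shift is +6.6 kcal/mol, with eight of ten between +4.2 kcal/mol and +7.8 kcal/mol; this step, one of those counted, lies inside that span. As to a further step of the class, the reaction energy at B3LYP-D3(BJ)/def2-TZVP is estimated as the one at B3LYP-D3(BJ)/def2-SVP plus 6.6 kcal/mol, give or take 2.4 kcal/mol, as far as that span reaches from the median; such a margin covers the move from one level to the other and says nothing of the error left at the second. This step by the rule: 3.4 kcal/mol plus 6.6 kcal/mol comes to 10.0 kcal/mol; the calculation at B3LYP-D3(BJ)/def2-TZVP has 7.7 kcal/mol; the difference, 2.3 kcal/mol, is inside the margin. B3LYP-D3(BJ)/def2-TZVP puts this step's reaction energy too high: on the same geometries ωB97M-V/def2-TZVP gives -2.8 kcal/mol. In electronic energy the step is therefore downhill, not uphill.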